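The groups on and next to the reacting atoms can be read straight off the drawn reaction: `C[Si:9](C)(C)[N:4](c1cccc(Cl)c1)[CH:3]=[O:6]>>C[Si:9](C)(C)[O:6]/[CH:3]=[N:4]/c1cccc(Cl)c1`. As drawn, from left to right, this step is a 1,3-shift of a silyl group from nitrogen to oxygen.

The reactant `C[Si:9](C)(C)[N:4]([CH:3]=[O:6])c1cccc(Cl)c1` is a formamide in which N4 carries three groups: a trimethylsilyl group through Si9, a formyl group through C3, and a benzene ring with a chlorine atom meta to the nitrogen. This nitrogen has no hydrogen on it. Si9 bears three methyl groups besides N4, and those methyl groups stay on silicon throughout. C3 bears one hydrogen and is double-bonded to O6, which carries nothing else. The chlorinated ring stays on N4, and no bond of that ring is among those that change. No atom enters or leaves the molecule.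

Four bonds change, all among the atoms Si9, N4, C3 and O6. The Si9-N4 bond breaks, and a new Si9-O6 bond forms, so the silyl group ends up on the oxygen of the formyl group. Within the chain of three atoms N4, C3 and O6, the N4-C3 bond rises to a double bond and the C3-O6 bond drops to a single bond.

The product `C[Si:9](C)(C)[O:6]/[CH:3]=[N:4]/c1cccc(Cl)c1` is an imidate. New in it are the silicon-oxygen link and the carbon-nitrogen double bond. O6 now bears the trimethylsilyl group, N4 bears the ring and no silicon, and the double bond is drawn with O6 and the ring on opposite sides.

Gas phase, electronic energies, barriers from the reactant at its lowest located minimum; the geometries come from B3LYP-D3(BJ)/def2-SVP. This step's barrier is 18.8 kcal/mol at B3LYP/def2-SVP and 20.1 kcal/mol at B3LYP-D3(BJ)/def2-SVP: it moves by +1.3 kcal/mol. That move has a median of +1.0 kcal/mol in its class (77 steps computed alike) and runs from +0.5 kcal/mol to +1.5 kcal/mol in eight of ten: this step lies inside that span. The barrier at B3LYP/def2-SVP with the class's median added came within 0.5 kcal/mol of the barrier at B3LYP-D3(BJ)/def2-SVP in eight of ten or more of these steps: allow for as much on a next step of the class. Tried on this step: 19.8 kcal/mol expected, 20.1 kcal/mol found at B3LYP-D3(BJ)/def2-SVP: off by 0.3 kcal/mol, inside the allowance.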